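The question is how high the barrier of the step `C[SiH:4](C)[C@@H:6]1[CH:8]=[CH:2][CH:9]=[C:5]1c1cccc(Cl)c1>>C[SiH:4](C)[C@:5]1(c2cccc(Cl)c2)[CH:6]=[CH:8][CH:2]=[CH:9]1` stands and how far its number differs from one level of theory to another.

As drawn, C6 is a ring carbon carrying one hydrogen and the dimethylsilyl group, whose silicon, Si4, bears its own hydrogen and two methyl groups. Its neighbour in the five-membered ring, C5, carries the meta-chlorophenyl group and is double-bonded to C9. C8, C2 and C9 each carry one hydrogen. Comparing the two sides, Si4-C5 forms and Si4-C6 breaks, which leaves C5 bearing both the silyl group and the aryl group. In the ring, C6-C8 rises to a double bond and C9-C2 rises to a double bond, while C5-C9 drops to a single bond and C2-C8 drops to a single bond. As drawn, from left to right, this step is a [1,5]-sigmatropic shift of a silyl group around a cyclopentadiene ring.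

The saddle point and the minima on both sides were optimised at B3LYP-D3(BJ)/def2-SVP, and every other level taken up here is a single-point calculation on those structures. Two questions are open. How high does the saddle point stand above the reactant, and where does the product lie? How far do these numbers differ from level to level?

Unless something else is named, an energy here is an electronic energy at B3LYP-D3(BJ)/def2-SVP in the gas phase, and a barrier is counted from the reactant at its lowest located minimum. For this step the calculation gives a barrier in electronic energy above the reactant at its lowest located minimum at B3LYP-D3(BJ)/def2-SVP in the gas phase that comes to 17.3 kcal/mol. Between reactant and product it finds a reaction energy in electronic energy between the separate, relaxed molecules of the two sides at B3LYP-D3(BJ)/def2-SVP in the gas phase that comes to 7.2 kcal/mol.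

The next level to examine keeps the basis set and leaves out the dispersion term. The step then carries a barrier in electronic energy above the reactant at its lowest located minimum at B3LYP/def2-SVP//B3LYP-D3(BJ)/def2-SVP in the gas phase that comes to 17.9 kcal/mol. For the two sides there is a reaction energy in electronic energy between the separate, relaxed molecules of the two sides at B3LYP/def2-SVP//B3LYP-D3(BJ)/def2-SVP in the gas phase that comes to 8.0 kcal/mol. In electronic energy in the gas phase, the change from B3LYP-D3(BJ)/def2-SVP to B3LYP/def2-SVP//B3LYP-D3(BJ)/def2-SVP moves the barrier, counted from the reactant at its lowest located minimum, by 0.6 kcal/mol, which counts as about the same.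

Another level keeps the functional and changes the basis set. Here the computed step has a barrier in electronic energy above the reactant at its lowest located minimum at B3LYP-D3(BJ)/6-31G(d)//B3LYP-D3(BJ)/def2-SVP in the gas phase that comes to 17.7 kcal/mol. Reactant and product are separated by a reaction energy in electronic energy between the separate, relaxed molecules of the two sides at B3LYP-D3(BJ)/6-31G(d)//B3LYP-D3(BJ)/def2-SVP in the gas phase that comes to 7.2 kcal/mol. In electronic energy in the gas phase, the change from B3LYP-D3(BJ)/def2-SVP to B3LYP-D3(BJ)/6-31G(d)//B3LYP-D3(BJ)/def2-SVP moves the barrier, counted from the reactant at its lowest located minimum, by 0.3 kcal/mol, which counts as about the same.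

Two levels remain, which share one basis set and differ from each other in the functional. With the range-separated form that still bears the letter D in its name, the step has a barrier in electronic energy above the reactant at its lowest located minimum at ωB97X-D/def2-TZVP//B3LYP-D3(BJ)/def2-SVP in the gas phase that comes to 17.0 kcal/mol. Its two sides show a reaction energy in electronic energy between the separate, relaxed molecules of the two sides at ωB97X-D/def2-TZVP//B3LYP-D3(BJ)/def2-SVP in the gas phase that comes to 6.6 kcal/mol. In electronic energy in the gas phase, the change from B3LYP-D3(BJ)/def2-SVP to ωB97X-D/def2-TZVP//B3LYP-D3(BJ)/def2-SVP moves the barrier, counted from the reactant at its lowest located minimum, by 0.3 kcal/mol, which counts as about the same.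

The last level brings a different functional on that basis set. Now the calculation arrives at a barrier in electronic energy above the reactant at its lowest located minimum at ωB97M-V/def2-TZVP//B3LYP-D3(BJ)/def2-SVP in the gas phase that comes to 15.0 kcal/mol. Reactant and product stand apart by a reaction energy in electronic energy between the separate, relaxed molecules of the two sides at ωB97M-V/def2-TZVP//B3LYP-D3(BJ)/def2-SVP in the gas phase that comes to 5.2 kcal/mol. In electronic energy in the gas phase, the change from B3LYP-D3(BJ)/def2-SVP to ωB97M-V/def2-TZVP//B3LYP-D3(BJ)/def2-SVP lowers the barrier, counted from the reactant at its lowest located minimum, by 2.3 kcal/mol.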